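On seeing `C=[C:4]=[N:9][C:8]1(C)[CH2:3][CH:7]1[CH:5](C)O>>C=[C:4](/[N:9]=[C:8](/C)[CH:7]=[CH2:3])[CH:5](C)O`, the forecaster pictured a concerted pericyclic fragmentation in which the three-membered ring would unfold into a conjugated azadiene. The reactant is built around a ring of three carbons, C3, C7 and C8, and C3 is the methylene corner of that ring. C8 carries a methyl group and N9. N9 is joined by a double bond to C4, the central atom of a cumulated chain that ends in a methylene group. C7 carries C5, a carbon with a methyl group and a hydroxyl group. Comparing the two drawn structures, C5-C7 breaks and C8-C3 breaks, so the ring is lost, while C5-C4 forms. C7-C3 rises to a double bond, C8-N9 rises to a double bond, and C4-N9 drops to a single bond. In the product, C4 holds C5, its methylene group and N9, and N9 is doubly bonded to C8, which carries the methyl group and the vinyl unit C7-C3.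

The forecaster reasoned that C5, C7, C3, C8, N9 and C4 would make up one cyclic transition structure. It reasoned that the opening ring would lower the cost of stretching C8-C3. It argued that the electrophilic centre C4 should accept a new sigma bond readily. A cost was expected on the other side, since a saturated carbon would be the migrating atom. The forecaster reasoned that the forming C5-C4 bond would need a partly diradicaloid geometry with poor orbital overlap. The forecaster judged that these opposing factors would settle the height of the barrier. For the saddle point the forecaster concluded that ring opening should carry C8-C3 a long way and that C5-C4 should still be long. With one bond largely broken and the other partly formed, the transition state should sit centrally on the path.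

For the height of this climb, energies are given in electronic energy at ωB97M-V/def2-TZVP//B3LYP-D3(BJ)/def2-SVP in the gas phase, unless something else is named, and a barrier is counted from the minimum at the reactant end of the path. With the saddle point and the minima on both sides kept as optimised at B3LYP-D3(BJ)/def2-SVP, the barrier in electronic energy above the minimum at the reactant end of the path in the gas phase comes to 80.6 kcal/mol at B3LYP-D3(BJ)/def2-SVP, 92.4 kcal/mol at M06-2X/def2-TZVP and 91.5 kcal/mol at ωB97M-V/def2-TZVP. Concerning that height, the blind forecast of 38.0 kcal/mol for the barrier in electronic energy above the minimum at the reactant end of the path at ωB97M-V/def2-TZVP//B3LYP-D3(BJ)/def2-SVP in the gas phase came out 53.5 kcal/mol too low. The step as a whole comes with a reaction energy of -12.8 kcal/mol in electronic energy between the minima at the two ends of the path at ωB97M-V/def2-TZVP//B3LYP-D3(BJ)/def2-SVP in the gas phase.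

The saddle point between the two minima has a single imaginary frequency of 652i cm-1. C5-C7 makes up 73% of the stretching of the three forming and breaking bonds in the imaginary mode, C5-C4 makes up 25% of the stretching of the three forming and breaking bonds in the imaginary mode, and C8-C3 makes up 2% of the stretching of the three forming and breaking bonds in the imaginary mode. For the new bond at C4, the optimised structures have C5-C4 measuring 1.52 Å at the product end of the path and C5-C4 measuring 2.33 Å at the transition state. The forecast of 2.25 Å for C5-C4 came out 0.08 Å too short, which counts as a hit. In the three-membered ring, the calculation has C8-C3 measuring 1.51 Å at the reactant end of the path and then C8-C3 measuring 2.38 Å at the transition state. With respect to the ring bond, the forecast of 2.05 Å for C8-C3 came out 0.33 Å too short. The remaining breaking bond shows C5-C7 measuring 1.53 Å at the reactant end of the path and then C5-C7 measuring 2.03 Å at the transition state.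

Bond orders are Wiberg bond orders in the IAO basis and charges are IAO charges, at B3LYP-D3(BJ)/def2-SVP. In these terms the three bonds that form or break appear as C5-C4 with a bond order of 0.28 at the transition state, C5-C7 with a bond order of 0.52 and C8-C3 with a bond order of 0.18. The three bonds that change only in order appear as C7-C3 with a bond order of 1.38, C8-N9 with a bond order of 1.56 and C4-N9 with a bond order of 1.48. The methylene carbon of the ring carries a charge of -0.29 e on C3 at the reactant end of the path and then a charge of -0.39 e on C3 at the transition state. The ring carbon bound to nitrogen carries a charge of 0.13 e on C8 at the reactant end of the path and then a charge of 0.21 e on C8 at the transition state. Now the progress of each bond. C5-C4 stands at 29% of its change in bond order, C5-C7 stands at 46% of its change in bond order, and C8-C3 stands at 83% of its change in bond order. As for the sequence, along the path C8-C3 changes before C5-C4, and along the path C8-C3 changes before C5-C7. The path runs in one stage. On average the three forming and breaking bonds stand at 53% of their change in bond order at the transition state, and the same structure has a synchronicity of 0.72 at the transition state. On the position of the saddle point along the path, the blind forecast that the transition state would be central holds: this is a central transition state.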